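`c1ccc([CH:1]=[N+:5]=[N-:2])cc1.COC(=O)[C:6]#[C:8]C(F)(F)F`

Student: When the diazo compound meets the alkyne, where along the path does the energy peak, and how do the two new bonds stand there?

Start with the ring of atoms in which the bonds change. It has five members: C1, N5 and N2 from `c1ccc([CH:1]=[N+:5]=[N-:2])cc1`, and C6 and C8 from `COC(=O)[C:6]#[C:8]C(F)(F)F`. In the diazo compound, C1 carries the phenyl group and a hydrogen, N5 is the middle nitrogen with the formal positive charge, and N2 is the terminal nitrogen with the formal negative charge. In the alkyne, C6 carries the ester group and C8 carries the trifluoromethyl group. The product is `COC(=O)[C:6]1=[C:8](C(F)(F)F)[N:2]=[N:5][C@@H:1]1c1ccccc1`, a five-membered ring.

Now read off the bonds. C1-C6 forms, and N2-C8 forms; these two close the ring. C1-N5 drops to a single bond. The triple bond C6-C8 is drawn as a double bond in the product. That leaves several things open. How high is the energy at a point where the two partners still stand apart? Where on the path does the transition state lie? How far has each new bond come at a given point? Does the path have one stage or several?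

Two conventions are needed to follow the path. On the bonds, charges are IAO charges and bond orders are Wiberg bond orders in the IAO basis. On the energies, energies are given in electronic energy at B3LYP-D3(BJ)/def2-SVP in the gas phase, unless something else is named, and a barrier is counted from the complex of the two partners.

Look at the reactant end and at the two gaps between the partners, carbon to carbon and nitrogen to carbon. There, at 3% of the stretch of the path in which the bonds change the electronic energy at B3LYP-D3(BJ)/def2-SVP in the gas phase is 6.6 kcal/mol above the complex of the two partners, with C1-C6 at 2.67 Å (bond order 0.06), N2-C8 at 2.58 Å (0.07).

The next thing to look for is the top of the profile. In the calculation, the transition state comes at 36% of the stretch of the path in which the bonds change. As for its character, judged by how far the bond changes have come, the transition state is early. The saddle point itself stands on a barrier in electronic energy above the complex of the two partners at B3LYP-D3(BJ)/def2-SVP in the gas phase that comes to 11.8 kcal/mol. A single-point energy on the same geometry yields a barrier in electronic energy above the complex of the two partners at ωB97M-V/def2-TZVP//B3LYP-D3(BJ)/def2-SVP in the gas phase that comes to 12.8 kcal/mol.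

Beyond the top, keep your eye on the same two contacts and on their bond orders. Further toward the product, at 50% of the stretch of the path in which the bonds change the electronic energy at B3LYP-D3(BJ)/def2-SVP in the gas phase is 9.5 kcal/mol above the complex of the two partners, with C1-C6 at 2.10 Å (bond order 0.44), N2-C8 at 2.06 Å (0.45).

You asked how the two new bonds stand, so take each one by its own midpoint. For the carbon-carbon contact, C1-C6 reaches half of its change at 53% of the stretch of the path in which the bonds change. For the nitrogen-carbon contact, N2-C8 reaches half of its change at 57% of that stretch.

One question remains, the one about stages. Is there any resting place between the partners and the ring? The computed profile settles it: the path has a single stage.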